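`[c:6]1([NH2:4])[c:2]([c:1]([S:10]C)n[n:3]1-c1c(Cl)cc(C(F)(F)F)cc1Cl)-[c:8]1[cH:5]ccc[c:12]1C([F:9])(F)F`
`[c:20]1([cH:21]ccc[c:13]1[C:14]#N)-[c:18]1[c:22]([F:15])ccc(-c2cnc3n2ccc(C(F)(F)F)n3)[cH:17]1`

In each molecule the moving part is the carbon-carbon bond that links a pair of aromatic rings: C2-C8 in `[c:6]1([NH2:4])[c:2]([c:1]([S:10]C)n[n:3]1-c1c(Cl)cc(C(F)(F)F)cc1Cl)-[c:8]1[cH:5]ccc[c:12]1C([F:9])(F)F`, case A, and C20-C18 in `[c:20]1([cH:21]ccc[c:13]1[C:14]#N)-[c:18]1[c:22]([F:15])ccc(-c2cnc3n2ccc(C(F)(F)F)n3)[cH:17]1`, case B. Each shows a turn about the bond linking two aromatic rings, through the plane. The drawings share this motif, and each axis carbon has a ring neighbour on either side, which gives flanking atoms that must pass each other in pairs. They differ in the rings joined: case A links a pyrazole ring, through C2, to a benzene ring, through C8, whereas case B links a benzene ring, through C20, to another benzene ring, through C18. Both geometries and energies were obtained with a neural network potential, OrbMol v2. In case A the sulfur S10 carries a methyl group, and the ring nitrogen N3 carries a benzene ring with chlorine atoms and a trifluoromethyl group, well away from the axis. Next to the axis of case A, C12 bears a trifluoromethyl group, C5 bears a hydrogen, C1 bears a sulfur substituent and C6 bears an amino group. In the flat form of case A C1 lines up with C5, and C6 with C12. The twist about C2-C8 of case A moves from about 80° through 3° at the top of the barrier to about 80°. Where C1 of case A passes C5, S10···H5 closes to 2.12 Å at the top of the barrier. At the top of the barrier, where C6 of case A meets C12, H4···F9 is down to 1.87 Å. The group joined through C6-N4 of case A turns as well. Gas-phase electronic energy is meant, counted from the first minimum. The passage costs a barrier of 19.2 kcal/mol for case A. Each barrier comes from one starting conformer only. End minus start of case A is 0.0 kcal/mol, too little to call one the lower. The potential was built to copy ωB97M-V/def2-TZVPD. Case B follows the same scheme, with a fused nitrogen-containing ring system, itself bearing a trifluoromethyl group, attached to the ring of C18 away from the axis. Of the four atoms beside the axis of case B, C13 bears a cyano group, C21 bears a hydrogen, C22 bears a fluorine and C17 bears a hydrogen. In the flat form of case B C13 lines up with C17, and C21 with C22. The twist of one ring against the other of case B moves from about 55° through 5° at the top of the barrier to about 55°. At the top of the barrier, where C13 of case B meets C17, C14···H17 is down to 2.09 Å. Where C21 of case B passes C22, H21···F15 closes to 1.97 Å at the top of the barrier. The path runs through a saddle point 10.2 kcal/mol above the start for case B and has a barrier of 6.4 kcal/mol for the way back of case B. The step of case B ends 3.8 kcal/mol above its start. Each molecule has a single computed saddle point here, and more may exist. C20-C18 of case B is 1.48 Å in the starting form, 1.50 Å at the top of the barrier and 1.48 Å in the final form. Case A has the higher barrier, 9.0 kcal/mol above that of case B. The pyrazole ring with its sulfur and amino groups belongs to case A alone, and the cyano group and the fluorine on the ring belong to case B alone. These are different molecules, so a gap in barrier need not come from the axis alone.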